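`CC(=O)N(C)[C:1]1=[CH:8][C:6](=[O:4])[C:10](=[O:7])[O:3]1>>CC(=O)N(C)[C:1]([CH:8]=[C:6]=[O:4])=[O:3].[C-:10]#[O+:7]`

`c1ccc([C:1]2=[CH:8][C:6](=[O:4])[C:10](=[O:7])[O:3]2)cc1>>c1ccc([C:1]([CH:8]=[C:6]=[O:4])=[O:3])cc1.[C-:10]#[O+:7]`

The two reactions shown share their class: either one, taken from left to right as drawn, is a loss of carbon monoxide from a furan-2,3-dione to an alpha-oxoketene.

The acetyl(methyl)amino member and the phenyl member share one five-membered ring on the left-hand side, made up of O3, C1, C8, C6 and C10, in which O3 is bonded to both C1 and C10. Within this ring C1 and C8 are joined by a double bond, C6 and C10 are bonded to each other, and C6 and C10 carry O4 and O7 respectively as carbonyl groups. The right-hand side of each member holds two molecules: an open-chain alpha-oxoketene and carbon monoxide. Carbon monoxide consists of C10 and O7, drawn with a triple bond between them. The alpha-oxoketene holds the chain O3, C1, C8, C6, O4. Two bonds break, O3-C10 and C10-C6. O3-C1 rises to a double bond, C6-C8 rises to a double bond, and C8-C1 drops to a single bond. The one group changed is the substituent on C1: acetyl(methyl)amino, attached through its nitrogen, in the acetyl(methyl)amino member, and phenyl, attached through a ring carbon, in the phenyl member. On the left-hand side this group sits directly on C1, an atom whose bonds change, and on the right-hand side it sits on C1 as well.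

What is compared throughout is the electronic reaction energy in the gas phase; a difference of 1.0 kcal/mol or less is too close to call; above that, the lower reaction energy is the more negative or less positive one; right-hand side less left-hand side, taken between the separate, relaxed molecules of the two sides: that is either member's reaction energy; the structures of reactants and products were optimised once, at B3LYP-D3(BJ)/def2-SVP, and both levels use them. At M06-2X/def2-TZVP the acetyl(methyl)amino member shows a reaction energy of 9.3 kcal/mol, the phenyl member one of 15.3 kcal/mol; the acetyl(methyl)amino member's reaction energy is the lower of the two, by 6.0 kcal/mol. The reaction energies at ωB97M-V/def2-TZVP are 8.3 kcal/mol (the acetyl(methyl)amino member) and 14.5 kcal/mol (the phenyl member); the difference comes to 6.2 kcal/mol, and the lower value belongs to the acetyl(methyl)amino member. Subtracting the acetyl(methyl)amino member's reaction energy from the phenyl member's gives the energy of a formal exchange: the phenyl member's reaction forwards, the acetyl(methyl)amino member's backwards. The step from M06-2X/def2-TZVP to ωB97M-V/def2-TZVP changes the reaction energy of the acetyl(methyl)amino member by -1.0 kcal/mol and that of the phenyl member by -0.8 kcal/mol: the difference goes from +6.0 kcal/mol to +6.2 kcal/mol, a change of 0.2 kcal/mol. From 238 reactions of this class 345 pairs were formed and counted: by size, reaction energies shift by 0.6 kcal/mol in the median and differences change by 0.2 kcal/mol; eight in ten differences change by no more than 0.7 kcal/mol; a lower member is named at M06-2X/def2-TZVP in 197 pairs; at ωB97M-V/def2-TZVP that member stays lower in 184, gives way in none, and the call is too close in 13; this pair is part of that count. Looking ahead to the next pair of this class, the difference at ωB97M-V/def2-TZVP can be put equal to the one at M06-2X/def2-TZVP, a rule that is off by 0.7 kcal/mol or less eight times out of ten; in 184 of the 197 ranked pairs the lower member stays the same; the 0.2 kcal/mol of a difference compares with 0.6 kcal/mol for a reaction energy on its own: at least double; the 0.7 kcal/mol reflects how the differences scatter, not how accurate either level is. Carried over unchanged, this pair's difference would be off by 0.2 kcal/mol, within the 0.7 kcal/mol allowed; the acetyl(methyl)amino member stays the lower member, at M06-2X/def2-TZVP and at ωB97M-V/def2-TZVP.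

How often such an estimate holds was counted on some computed cases of the class; for further cases it may hold less often.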